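`Fc1ccc([C:1](=[O:7])[SiH3:5])cc1`

Si5-O7 to make and Si5-C1 to break, in `Fc1ccc([C:1](=[O:7])[SiH3:5])cc1>>Fc1ccc([C:1][O:7][SiH3:5])cc1`. As drawn, from left to right, this step is a 1,2-shift of silicon from carbon to oxygen in an acylsilane. In the reactant, C1 is a carbonyl carbon with three partners: O7 through a double bond, Si5 through a single bond, and a carbon of the benzene ring through a single bond. Si5 carries three hydrogens besides C1, and O7 has no partner besides C1. The benzene ring is six-membered and carries one fluorine. That fluorine stands para to the ring carbon bonded to C1. In the product, O7 is a bridge with two single bonds, one to C1 and one to Si5. C1-O7 drops to a single bond. C1 has two bonds in the product, to O7 and to the ring carbon, and it carries no hydrogen. That makes it a carbene carbon with a silyloxy group on it. Neither side of the drawing carries a formal charge. Barriers are told in electronic energy, at B3LYP-D3(BJ)/def2-SVP; no structure was relaxed in a solvent model: each such model acts on the gas-phase geometries as they are; each barrier stands above the reactant at its lowest located minimum. For this step the calculation gives a barrier of 34.6 kcal/mol in the gas phase and of 35.1 kcal/mol in a conductor-like polarizable continuum model of toluene, and the shift is +0.5 kcal/mol. Across the 105 steps counted in this class, eight of ten shifts lie from +0.1 kcal/mol to +0.9 kcal/mol, around a median of +0.5 kcal/mol; this step is one of the counted; it lies within that span. For a further step that belongs to this class, add 0.5 kcal/mol to its barrier in the gas phase to estimate the one in the conductor-like model of toluene, plus or minus 0.4 kcal/mol, the farthest that the span runs from its median; the margin is as wide as the shift scatters in the class and says nothing of a model's accuracy; more than half of the median shift is margin here (0.4 kcal/mol of 0.5 kcal/mol): the direction carries to a further step, the size much less so. Put to this step, the rule gives 34.6 kcal/mol plus 0.5 kcal/mol, or 35.1 kcal/mol: to the tenth the barrier computed in the conductor-like model of toluene; had nothing been added, 0.5 kcal/mol would lie between the two.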